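Let us start at the board with what sits on the reacting atoms in `CC(C)/[CH:4]=[S+:7]/[O-:8].C/[CH:1]=[CH:3]/CC#N>>CC(C)[C@H:4]1[S:7][O:8][C@@H:3](CC#N)[C@@H:1]1C`. C4 carries an isopropyl group and one hydrogen, and a double bond joins it to S7. S7 bears a formal positive charge and is bonded to O8, which bears a formal negative charge. On the alkene, C1 carries a methyl group, and C3 carries a methylene group that ends in the cyano group. The step drawn here, read from left to right, is a 1,3-dipolar cycloaddition of a sulfine (a thiocarbonyl oxide) to an alkene. This sulfine has two forms, and this step starts from the one with the larger group on carbon across from the oxygen; its barrier and reaction energy count from that form alone. Let us name the molecules: partner A is `CC(C)/[CH:4]=[S+:7]/[O-:8]`, which bears C4, S7 and O8, and partner B is `C/[CH:1]=[CH:3]/CC#N`, which bears C1 and C3.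

Now we read the bonds off the drawing. C4-C1 forms and O8-C3 forms, which closes a ring of five atoms: C4, S7, O8, C3 and C1. C1-C3 drops to a single bond, and C4-S7 drops to a single bond. What does the path look like between these two ends? In the calculation, the path runs in one stage. How long are the two new bonds at the saddle point? The optimised structure has 2.19 Å for C4-C1 and 2.24 Å for O8-C3 at the transition state. For comparison, the ring in the product has C4-C1 measuring 1.54 Å at the product end of the path and O8-C3 measuring 1.42 Å.

Before we ask how far each bond has come, we fix our terms: bond orders are Wiberg bond orders in the IAO basis and charges are IAO charges, at B3LYP-D3(BJ)/def2-SVP. Now the question itself. Here C4-C1 has made 40% of its change in bond order at the transition state, and O8-C3 has made 29% of its change in bond order. Where does that place the saddle point between the two ends? The two forming bonds have made 35% of their change in bond order on average, and the saddle point is early.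

How high is the climb to this point? The level is ωB97M-V/def2-TZVP//B3LYP-D3(BJ)/def2-SVP in the gas phase, the energies are given in enthalpy and a barrier is counted from the complex of the two partners, unless something else is named. The calculation gives a 24.7 kcal/mol barrier above the complex of the two partners, in enthalpy at ωB97M-V/def2-TZVP//B3LYP-D3(BJ)/def2-SVP in the gas phase. What does it cost to bend each partner into shape? Here the electronic distortion energy of partner A at B3LYP-D3(BJ)/def2-SVP in the gas phase, 15.4 kcal/mol, is larger than that of partner B, 10.4 kcal/mol. Between the bent partners we have an electronic interaction energy of -17.7 kcal/mol between the two distorted partners at the transition state at B3LYP-D3(BJ)/def2-SVP in the gas phase. Which pair of frontier orbitals lies closer? For the two pairings, the gap from the HOMO of partner A to the LUMO of partner B at B3LYP-D3(BJ)/def2-SVP, 6.7 eV, is larger than the gap from the HOMO of partner B to the LUMO of partner A at B3LYP-D3(BJ)/def2-SVP, 5.3 eV. And where does the step end? The computed path closes with a reaction energy of -27.4 kcal/mol between the minima at the two ends of the path, in enthalpy at ωB97M-V/def2-TZVP//B3LYP-D3(BJ)/def2-SVP in the gas phase.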